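`CC(N)/[C:5](O)=[C:3](\[OH:4])[CH3:1]`

Bonds C1-C5 and C1-C3 are the ones at issue in `CC(N)/[C:5](O)=[C:3](\[OH:4])[CH3:1]>>[H]/[O+:4]=[C-:3]\[C:5](O)(C(C)N)[CH3:1]`: which is made, which is broken, and how high is the barrier of the step? The steps of one class all share one pattern of changing bonds between the same elements; in this step a carbon-carbon bond forms, a carbon-carbon bond breaks, a carbon-oxygen single bond becomes a double bond and a carbon-carbon double bond becomes a single bond; the members are steps that start from one molecule, taken from a public data set and computed anew. Of a structure only the changing bonds, and which of them have an atom in common, decide on membership; 10 non-hydrogen atoms is the largest member's size.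

The reactant is an open-chain alkene with its double bond between C3 and C5, and each of these two carbons carries a hydroxyl group. On C3 the hydroxyl oxygen is O4, and the other substituent is the methyl carbon C1. On C5 the other substituent is an aminoethyl chain: C5 is attached to a carbon that bears the amino group and a methyl group of its own. C1-C5 forms and C1-C3 breaks, so the methyl group C1 passes from C3 to the neighbouring C5. C3-O4 rises to a double bond, and C5-C3 drops to a single bond. At the saddle point C1, C3 and C5 form a ring of three atoms, and O4 lies outside it. In the product C5 is a saturated carbon bearing the methyl group C1 as its new substituent. C3 now has two neighbours, O4 and C5, and is drawn with a formal negative charge, while O4 bears its hydrogen and a formal positive charge.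

Barriers from the minimum at the reactant end of the path, in electronic energy, in the gas phase, on geometries optimised at B3LYP-D3(BJ)/def2-SVP. 75.6 kcal/mol at B3LYP/def2-SVP, 74.6 kcal/mol at B3LYP-D3(BJ)/def2-SVP: this step's barrier moves by -1.0 kcal/mol between the two. The class's own record, 73 steps computed alike: a median move of -0.4 kcal/mol, eight of ten from -0.9 kcal/mol to +0.3 kcal/mol: this step lies under the lower end of that span. The class's median move is small, -0.4 kcal/mol, so it is the allowance that counts; for a next step of this class computed alike, add the class's median to its barrier at B3LYP/def2-SVP and allow 0.7 kcal/mol either way for the barrier at B3LYP-D3(BJ)/def2-SVP: of the steps counted, eight of ten or more bear that out. If nothing is added, this step's barrier at B3LYP/def2-SVP is 1.0 kcal/mol off the one at B3LYP-D3(BJ)/def2-SVP; once the median is added the distance is 0.6 kcal/mol (the sum: 75.2 kcal/mol): within the allowance; the allowance is the longer of the span's two sides from the median, so a step beyond the end nearer the median can still lie within the allowance. This step belongs to the 73 steps counted.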